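Put yourself in the forecaster's seat, with nothing before you but two drawings. The forecaster thought at once of a dipole closing onto an alkene to make a ring. It reasoned that the nitro group would pull electron density out of the alkene. The forecaster mistook the methylene carbon of the dipole for the nucleophilic end, which in an azomethine imine like this one is the terminal nitrogen, and argued that this carbon should therefore bond at the alkene carbon remote from the nitro group. The forecaster expected the developing negative charge to land on the carbon that bears the nitro group. As part of the same mistaken ranking, the nitrogen end was thought to be the weaker nucleophile, since the forecaster pictured its lone pair as spread into the acetyl carbonyl. So the carbon-carbon contact was expected to be the shorter of the two at the transition state, and the nitrogen-carbon contact was expected to be the longer.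

What about the height of the barrier? The forecaster reasoned that the acyl group would stabilise the dipole and push the barrier up. It reasoned that the nitro group would bring the barrier down again. The forecaster assumed that the usual range for gas-phase electronic barriers of such ring closures would apply here. As for the position of the transition state, the forecaster judged that it should be early, since ring formation was expected to release a great deal of energy.

Now look at the structures yourself. The whole reaction is `CC(=O)[N-:4][N+:6](C)=[CH2:5].C/[CH:1]=[CH:8]/[N+](=O)[O-]>>CC(=O)[N:4]1[N:6](C)[CH2:5][C@H:1](C)[C@H:8]1[N+](=O)[O-]`. To fix the names, partner A is `[CH2:5]=[N+:6](C)[N-:4]C(C)=O`, which bears N4, C5 and N6, and partner B is `C/[CH:1]=[CH:8]/[N+](=O)[O-]`, which bears C1 and C8. Two new bonds are needed for the ring. C5-C1 forms between the methylene end and the alkene carbon that carries the methyl group. N4-C8 forms between the acylated nitrogen and the carbon that carries the nitro group. The product as drawn holds a five-membered ring with two neighbouring nitrogen atoms in it. The transition state has the endo shape.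

How close have the atoms come at the saddle point? Take the carbon-carbon contact to begin with: the optimised structure has C5-C1 measuring 2.09 Å at the transition state. On that distance, the forecast of 2.15 Å for C5-C1 came out 0.06 Å too long, which counts as a hit. For scale, the path ends with C5-C1 measuring 1.55 Å at the product end of the path.

And the contact to nitrogen? Here the saddle point shows N4-C8 measuring 2.39 Å at the transition state. The forecast of 2.45 Å for N4-C8 came out 0.06 Å too long, which counts as a hit. In the finished ring you find N4-C8 measuring 1.42 Å at the product end of the path.

Distances are one way to look at a forming bond, and bond orders are another. A word on definitions before you meet them: the bond orders are of Wiberg's kind, in the IAO basis and the charges are IAO charges, at B3LYP-D3(BJ)/def2-SVP. In the calculation, C5-C1 stands at 43% of its change in bond order at the transition state, while N4-C8 stands at 19% of its change in bond order. Averaged over the pair, the two forming bonds have made 31% of their change in bond order on average. Where, then, does the saddle point lie along the way from reactants to product? The blind forecast that the transition state would be early holds: the transition state is early.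

That leaves the energy. You need the convention before any value: energies are given in electronic energy at ωB97M-V/def2-TZVP//B3LYP-D3(BJ)/def2-SVP in the gas phase, unless something else is named, and a barrier is counted from the separated molecules. What does ring closure give back overall? The computed answer is a reaction energy of -47.7 kcal/mol in electronic energy between the separate, relaxed molecules of the two sides at ωB97M-V/def2-TZVP//B3LYP-D3(BJ)/def2-SVP in the gas phase. How high is the climb that comes before it? The two partners pass over a barrier in electronic energy above the separated molecules at ωB97M-V/def2-TZVP//B3LYP-D3(BJ)/def2-SVP in the gas phase that comes to 8.9 kcal/mol. Set against that value, the blind forecast of 14.0 kcal/mol for the barrier in electronic energy above the separated molecules at ωB97M-V/def2-TZVP//B3LYP-D3(BJ)/def2-SVP in the gas phase came out 5.1 kcal/mol too high.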